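In the step `C[C:9](N)([OH:1])[O:3][CH:7]=O>>C[C:9](N)=[O:3].O=[CH:7][OH:1]`, C7-O1 forms, C7-O3 breaks and C9-O1 breaks. By its class are meant the steps of two public data sets, computed anew, that share its pattern of bonds formed, broken and changed in order between the same elements. The reactant `C[C:9](N)([OH:1])[O:3][CH:7]=O` is built around one tetrahedral carbon, C9, which bears four different groups: a methyl group, an amino group, the hydroxyl group of O1, and O3. O3 links C9 to C7. C7 is a formyl carbon, bearing one hydrogen and a doubly bonded oxygen that carries no label. The molecule is therefore a formate ester whose alkoxy oxygen is O3, and C9 holds two oxygens, O1 and O3, side by side. The hydroxyl oxygen O1 is the atom that changes partners: it leaves C9 and bonds to C7, keeping its hydrogen. O3 stays on C9 and parts from C7, and C9-O3 rises to a double bond. The methyl group and the amino group take part in none of these changes, and neither do the hydrogen and the doubly bonded oxygen on C7. At the saddle point the reacting atoms C7, O1, C9 and O3 form a ring of four atoms. One molecule gives two. C9, with its new double bond to O3, is now the carbonyl carbon of acetamide, `CC(N)=O`. C7, with its new bond to O1, now bears a hydroxyl group in formic acid, `O=CO`. Barriers from the minimum at the reactant end of the path, in electronic energy, in the gas phase, on geometries optimised at B3LYP-D3(BJ)/def2-SVP. From M06-2X/def2-TZVP to ωB97M-V/def2-TZVP this step's barrier goes from 45.1 kcal/mol to 42.4 kcal/mol: by -2.7 kcal/mol. Over 112 steps of the class, computed alike, that change has a median of -3.6 kcal/mol; its middle eight tenths run from -5.0 kcal/mol to -2.8 kcal/mol: this step lies over the upper end of that span. In eight of ten or more of these steps the class's median, added to the barrier at M06-2X/def2-TZVP, gave the barrier at ωB97M-V/def2-TZVP to within 1.4 kcal/mol: on a next step of the class computed alike allow for that much. For this step the sum is 41.5 kcal/mol and the barrier at ωB97M-V/def2-TZVP 42.4 kcal/mol: 0.9 kcal/mol apart, within the allowance; the allowance is the longer of the span's two sides, so a step beyond the span's nearer end can still lie within the allowance; taken as it is, the barrier at M06-2X/def2-TZVP misses that at ωB97M-V/def2-TZVP by 2.7 kcal/mol; this step is one of the 112 steps counted.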